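Which bonds change in `c1cc([C:8]#[N+:10][N-:3][C:2]2=[C:6]([CH3:7])CCC2)co1>>c1cc(/[CH:8]=[N:10]/[N:3]=[C:2]2/CCC[C:6]2=[CH2:7])co1`, and what barrier does this step have? H7-C8 has to form and H7-C7 has to break. The step drawn here, read from left to right, is a [1,6] shift of hydrogen from a methyl group, cis to the dipole on the far carbon of the vinyl group, to the nitrile carbon of an N-vinyl nitrile imine, giving an azine. This shift is one of two rival steps of this nitrile imine, and this calculation does not show it to beat the other, ring closure to a 4H-pyrazole. The reactant is a nitrile imine: C8 is triply bonded to N10, which carries the formal positive charge, and N3, bonded to N10, carries the formal negative charge. C8 also bears a furan ring, attached through a beta carbon. N3 is bonded to C2, a member of a five-membered carbocycle in which C2 is double-bonded to C6 and three methylene groups complete the ring. C6 bears the methyl carbon C7, which holds H7 in the reactant. The product is an azine with no formal charges. In it, N10-C8 is drawn as a double bond, where the reactant has a triple bond. C2-N3 rises to a double bond, C6-C2 drops to a single bond, and C7-C6 rises to a double bond. C7 is now a methylene end on the ring. As its zero a barrier has the reactant at its lowest located minimum; no structure was relaxed in a solvent model: each such model acts on the gas-phase geometries as they are; barriers are told in electronic energy, at B3LYP-D3(BJ)/def2-SVP. The barrier of this step is 25.8 kcal/mol in the gas phase, 24.8 kcal/mol in a conductor-like polarizable continuum model of acetonitrile: the change of medium shifts the barrier by -1.0 kcal/mol. Among the steps counted for the class, 99 in all, eight of ten shifts lie from -1.1 kcal/mol to -0.3 kcal/mol, around a median of -0.7 kcal/mol; this step is one of the counted; it lies within that span. Turning to a further step of this class, take 0.7 kcal/mol off the value in the gas phase, and the result estimates that step's barrier in the conductor-like model of acetonitrile; that estimate has a margin of 0.4 kcal/mol, the span's greatest distance from the median; the margin tells how well the one medium's barrier can stand in for the other's, nothing on the continuum model's accuracy; more than half of the median shift is margin here (0.4 kcal/mol of 0.7 kcal/mol): the direction carries to a further step, the size much less so. For the step at hand, 25.8 kcal/mol less 0.7 kcal/mol gives 25.1 kcal/mol; computed in the conductor-like model of acetonitrile, the barrier is 24.8 kcal/mol, so that 0.3 kcal/mol lies between the two, inside the margin; the barrier in the gas phase, left as it is, lies 1.0 kcal/mol from the value computed in the conductor-like model of acetonitrile.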